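The bonds to be made and broken are named by the atom labels of the reaction as drawn: `C[C:8]1=[CH:3][C:1](=O)[C@:5]1(C)C(F)(F)F>>C/[C:8]([CH:3]=[C:1]=O)=[C:5](\C)C(F)(F)F`. The step drawn here, read from left to right, is an electrocyclic ring opening of a cyclobutenone to a vinylketene. The reactant holds a four-membered carbon ring whose atoms run C1, C3, C8, C5 and back to C1. C1 is a ketone carbon with a doubly bonded oxygen. C3 bears one hydrogen and is joined to C8 by the ring's double bond. C8 bears a methyl group. C5 bears a methyl group and a trifluoromethyl group, and it is a stereocentre as drawn. The product is an open chain with no ring: a ketene unit, in which C1 has one double bond to oxygen and another to C3, attached to a tetrasubstituted alkene. The one bond that breaks is C1-C5, and no bond forms between atoms that are unconnected in the reactant. C1-C3 rises to a double bond. C8-C5 also rises to a double bond. C3-C8 drops to a single bond. In the product C5 is an alkene carbon and no longer a stereocentre. The drawing fixes the configuration of the alkene, with the methyl groups on C8 and C5 on the same side. Each reaction energy is taken between the reactant and the product, each at its lowest located minimum; the two levels differ in how the energy is computed, not in the structures: the geometries are those of B3LYP-D3(BJ)/def2-SVP; the comparison is of electronic energies in the gas phase. At M06-2X/def2-TZVP this step's reaction energy is 0.9 kcal/mol; at ωB97M-V/def2-TZVP it is 4.0 kcal/mol; that is a shift of +3.1 kcal/mol. For this class (919 counted steps), the median shift is +2.5 kcal/mol and eight of ten fall between +2.0 kcal/mol and +3.1 kcal/mol; among those counted, this step lies at the upper end of that span. On a further step of the class, the estimate of the reaction energy at ωB97M-V/def2-TZVP is the value at M06-2X/def2-TZVP plus 2.5 kcal/mol, with a margin of 0.6 kcal/mol, as far as that span reaches from the median; it is the shift's spread that the margin measures: how near either level comes to the true value is another matter. Applied to this step, the rule turns 0.9 kcal/mol into 3.4 kcal/mol (plus 2.5 kcal/mol), against 4.0 kcal/mol at ωB97M-V/def2-TZVP, 0.6 kcal/mol away, inside the margin.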